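`C[C:9](=O)[C:8](C)(C)[N:3]=[C:2]=O`

Student: If a paper quotes a barrier for this rearrangement, how far does that number depend on the level at which it was obtained?

Tutor: Begin with the ring in which the bonds change. At the saddle point the reacting atoms C8, C9, N3 and C2 form a ring of four atoms. Now read the step from its structures, `C[C:9](=O)[C:8](C)(C)[N:3]=[C:2]=O>>C[C:9](=O)[N:3]1[C:2](=O)[C:8]1(C)C`. In the reactant `C[C:9](=O)[C:8](C)(C)[N:3]=[C:2]=O`, C8 carries two methyl groups, the acetyl carbon C9 and the isocyanate nitrogen N3, and N3 is drawn with a double bond to C2. In the product `C[C:9](=O)[N:3]1[C:2](=O)[C:8]1(C)C`, the acetyl group sits on N3. The bond C8-C9 breaks and the bond C9-N3 forms. The bond C8-C2 forms as well, so C8, N3 and C2 close a small ring in the product, and N3-C2 drops to a single bond.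

Two questions are open. How high is the saddle point above the reactant, and how does that height print when other levels are applied to the same optimised structures?

A convention is needed before any energy: unless something else is named, an energy here is an electronic energy at B3LYP-D3(BJ)/def2-SVP in the gas phase, and a barrier is counted from the minimum at the reactant end of the path. For the climb, the calculation gives a barrier in electronic energy above the minimum at the reactant end of the path at B3LYP-D3(BJ)/def2-SVP in the gas phase that comes to 81.8 kcal/mol. The ends of the path are separated by a reaction energy of 23.1 kcal/mol in electronic energy between the minima at the two ends of the path at B3LYP-D3(BJ)/def2-SVP in the gas phase.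

Next, the same method with its dispersion term removed yields a barrier in electronic energy above the minimum at the reactant end of the path at B3LYP/def2-SVP//B3LYP-D3(BJ)/def2-SVP in the gas phase that comes to 82.3 kcal/mol. As for that term itself, at B3LYP-D3(BJ)/def2-SVP, in electronic energy, the D3(BJ) dispersion term moves the barrier, counted from the minimum at the reactant end of the path, by 0.5 kcal/mol, which counts as about the same. The reaction energy here is a reaction energy of 22.1 kcal/mol in electronic energy between the minima at the two ends of the path at B3LYP/def2-SVP//B3LYP-D3(BJ)/def2-SVP in the gas phase.

The remaining level changes method and basis set alike, and it returns a barrier in electronic energy above the minimum at the reactant end of the path at ωB97M-V/def2-TZVP//B3LYP-D3(BJ)/def2-SVP in the gas phase that comes to 80.3 kcal/mol. Between the two ends it finds a reaction energy of 23.6 kcal/mol in electronic energy between the minima at the two ends of the path at ωB97M-V/def2-TZVP//B3LYP-D3(BJ)/def2-SVP in the gas phase. For the comparison you asked about, set against B3LYP-D3(BJ)/def2-SVP, ωB97M-V/def2-TZVP//B3LYP-D3(BJ)/def2-SVP lowers the barrier, counted from the minimum at the reactant end of the path, by 1.5 kcal/mol, both in electronic energy in the gas phase.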